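The question is what barrier the loss of sulfur dioxide from `O=[S:2]1(=O)[CH2:7][CH:6]=[C:5](c2ccncc2)[CH2:1]1` has, and how far that number differs from one level of theory to another.

Two bonds have to break, C7-S2 and C1-S2, and S2 leaves with its two oxygen atoms as `O=[S:2]=O`. Among the carbon atoms, C7-C6 rises to a double bond, C5-C1 rises to a double bond, and C6-C5 drops to a single bond. The reactant as drawn has a five-membered ring made of S2, C1, C5, C6 and C7, with a pyridine ring on C5. The carbon side of the product is the open diene `[CH2:7]=[CH:6][C:5](=[CH2:1])c1ccncc1`, and the pyridine ring stays on C5.

The saddle point for this step and the minima on both sides were optimised at B3LYP-D3(BJ)/def2-SVP. Each further level below is a single point on those geometries. Two questions are open. How high is the barrier, and what is the energy of the two separated products relative to the reactant? And how large is the shift in the barrier when the level of the single point is exchanged?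

Barriers are counted from the reactant at its lowest located minimum; unless something else is named they are given in electronic energy, in the gas phase, at B3LYP-D3(BJ)/def2-SVP. On the optimised structures, the calculation finds a barrier in electronic energy above the reactant at its lowest located minimum at B3LYP-D3(BJ)/def2-SVP in the gas phase that comes to 19.8 kcal/mol. For the two sides of the reaction it yields an 8.9 kcal/mol reaction energy in electronic energy between the separate, relaxed molecules of the two sides at B3LYP-D3(BJ)/def2-SVP in the gas phase. These two numbers are the reference for each shift that comes next.

The first single point keeps the functional of the optimisation and exchanges the basis set. What is the barrier here? The answer is a barrier in electronic energy above the reactant at its lowest located minimum at B3LYP-D3(BJ)/6-31G(d)//B3LYP-D3(BJ)/def2-SVP in the gas phase that comes to 22.8 kcal/mol. The two sides of the reaction stand at a 12.9 kcal/mol reaction energy in electronic energy between the separate, relaxed molecules of the two sides at B3LYP-D3(BJ)/6-31G(d)//B3LYP-D3(BJ)/def2-SVP in the gas phase. Going from B3LYP-D3(BJ)/def2-SVP to B3LYP-D3(BJ)/6-31G(d)//B3LYP-D3(BJ)/def2-SVP, in electronic energy in the gas phase, raises the barrier, counted from the reactant at its lowest located minimum, by 2.9 kcal/mol.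

Now the functional is exchanged, with the basis set of that single point kept. The saddle point now comes out with a barrier in electronic energy above the reactant at its lowest located minimum at M06-2X/6-31G(d)//B3LYP-D3(BJ)/def2-SVP in the gas phase that comes to 30.0 kcal/mol. The separated products come with a 16.6 kcal/mol reaction energy in electronic energy between the separate, relaxed molecules of the two sides at M06-2X/6-31G(d)//B3LYP-D3(BJ)/def2-SVP in the gas phase. Going from B3LYP-D3(BJ)/def2-SVP to M06-2X/6-31G(d)//B3LYP-D3(BJ)/def2-SVP, in electronic energy in the gas phase, raises the barrier, counted from the reactant at its lowest located minimum, by 10.2 kcal/mol.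

One level remains, which has the functional of the previous single point and another basis set. Its answer for the saddle point is a barrier in electronic energy above the reactant at its lowest located minimum at M06-2X/6-311+G(d,p)//B3LYP-D3(BJ)/def2-SVP in the gas phase that comes to 27.9 kcal/mol. For the two sides of the reaction it yields a 13.8 kcal/mol reaction energy in electronic energy between the separate, relaxed molecules of the two sides at M06-2X/6-311+G(d,p)//B3LYP-D3(BJ)/def2-SVP in the gas phase. Going from B3LYP-D3(BJ)/def2-SVP to M06-2X/6-311+G(d,p)//B3LYP-D3(BJ)/def2-SVP, in electronic energy in the gas phase, raises the barrier, counted from the reactant at its lowest located minimum, by 8.1 kcal/mol.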